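What do the reacting atoms carry as drawn in `O=[C:6]=[CH:9]Cl.CC(C)(C)[CH:3]=[O:8]>>CC(C)(C)[C@@H:3]1[C@H:9](Cl)[C:6](=O)[O:8]1`? The ketene on the left is `O=[C:6]=[CH:9]Cl`. In it, C9 bears a chlorine atom and a hydrogen atom and is doubly bonded to C6. C6 bears a doubly bonded oxygen atom, which has no label, and it has no other substituent. The aldehyde beside it is `CC(C)(C)[CH:3]=[O:8]`. Here C3 bears a hydrogen atom and a tert-butyl group and is doubly bonded to O8, which carries nothing else. Next to C3 stands the quaternary carbon of the tert-butyl group, with its three methyl groups. Next to C6 stands the chlorine on C9.

What kind of step joins these two molecules?

The step drawn here, read from left to right, is a [2+2] cycloaddition of a ketene with a carbonyl compound to a beta-lactone.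

Which new bonds does the drawing demand? Two bonds form. C9-C3 forms between the chlorine-bearing carbon of the ketene and the carbonyl carbon of the aldehyde. C6-O8 forms between the ketene carbon that bears the oxygen atom and the carbonyl oxygen of the aldehyde. Each molecule thus gives one atom to each new bond.

What happens to the bonds already present? None of them breaks. C9-C6 drops to a single bond, and C3-O8 drops to a single bond. The unlabelled oxygen atom stays doubly bonded to C6 on both sides of the arrow.

What does the product look like? The product `CC(C)(C)[C@H:3]1[O:8][C:6](=O)[C@H:9]1Cl` holds a four-membered ring of three carbons and one oxygen. Going round this ring, one meets C3, C9, C6 and O8, and O8 closes back onto C3. The substituents stay where they were: C3 carries the hydrogen atom and the tert-butyl group, and C9 carries the chlorine atom and the hydrogen atom. C6 is now the carbonyl carbon of the lactone, bonded to C9 and O8. The carbons C3 and C9 are neighbours in the ring, and each is drawn with a defined configuration.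

Counted from the complex of the two partners, the energies are electronic, at B3LYP-D3(BJ)/def2-SVP in the gas phase; how far a bond has come is measured by the share made of its change in Wiberg bond order from end to end of the path. The barrier comes to 20.3 kcal/mol, the reaction energy to -30.5 kcal/mol. The saddle point in numbers: C9-C3 2.29 Å (bond order 0.26) and C6-O8 1.85 Å (bond order 0.38). 31%: so far, on the mean, the two forming bonds have come at the saddle point; over 342 steps of the class, computed alike, the median is 34%, and the middle eight tenths run from 29% to 41%: this step lies inside that span. Up to a reaction energy of -30.7 kcal/mol, their median, these steps make up the more downhill half, with saddle points at a median of 32%; the other half at 36%: 4 points apart, the more downhill half the less far along, but step by step the tie is weak (a correlation of +0.33 between reaction energy and progress; under +0.50): in this class the two halves do not part clearly; this step is of the less downhill half. From class to class: of the 87 classes computed alike, the third whose median reaction energies are the most downhill (-107.9 kcal/mol to -31.5 kcal/mol) has its classes' saddle points at a median of 27%, the middle third 39%, the third at the uphill end (-9.5 kcal/mol to +39.7 kcal/mol) 51%; this step's class, at -30.7 kcal/mol, is of the middle third; for related steps textbooks know this direction, the more downhill the earlier the saddle point, as the Hammond postulate. On a next step of this step's class allow for 7 points to either side of the class's median: eight of ten or more of its steps lie within that.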